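Which bonds change in `CC(=O)N(C)c1cc[c:5](-[c:1]2[n:4][o:2][c:3](=O)[o:8]2)cc1>>CC(=O)N(C)c1cc[c:5]([N:4]=[C:1]=[O:8])cc1.O=[C:3]=[O:2]`, and how high is the barrier of this step?

The step drawn here, read from left to right, is a loss of carbon dioxide from a dioxazolone to an isocyanate (the Lossen type).

C5-N4 has to form, while C5-C1, N4-O2 and C3-O8 have to break; C1-O8 and O2-C3 each rise to a double bond. The reactant is one molecule, a benzene ring with two groups para to each other. One ring carbon, C5, holds the five-membered dioxazolone ring through C1. The opposite ring carbon holds an amide nitrogen, which carries a methyl group and an acetyl group; none of the bonds in this amide group changes in the step. The dioxazolone ring runs from C1 to N4, on to O2, C3 and O8, and back to C1. As drawn, C1 is doubly bonded to N4 and singly bonded to O8. C3 is the carbonyl carbon of the ring: it stands between O2 and O8 and holds an unlabelled oxygen by a double bond. N4 bears only its two ring neighbours, C1 and O2. C5 changes partner in this step, from C1 to N4, and the benzene ring passes from carbon to nitrogen. Two molecules come out. In the isocyanate, the new C5-N4 bond ties the benzene ring to nitrogen, and C1 now bears N4 and O8 alone, with a double bond to each. The second product is carbon dioxide, in which C3 bears O2 and its carbonyl oxygen.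

The geometries come from B3LYP-D3(BJ)/def2-SVP; the barriers, electronic energies in the gas phase, count from the reactant at its lowest located minimum. This step's barrier reads 42.6 kcal/mol at B3LYP-D3(BJ)/def2-SVP and 38.4 kcal/mol at B3LYP-D3(BJ)/def2-TZVP, a move by -4.2 kcal/mol. The class's own record, 213 steps computed alike: a median move of -4.0 kcal/mol, eight of ten from -4.5 kcal/mol to -3.1 kcal/mol: this step lies inside that span. Add the class's median to a barrier at B3LYP-D3(BJ)/def2-SVP: in eight of ten or more of these steps the sum lay within 0.9 kcal/mol of the barrier at B3LYP-D3(BJ)/def2-TZVP; on a next step of the class allow for as much. This step's own sum, 38.6 kcal/mol, misses its barrier at B3LYP-D3(BJ)/def2-TZVP by 0.2 kcal/mol: within the allowance; with nothing added the two barriers lie 4.2 kcal/mol apart; this step is itself among the 213 steps counted. On the same geometries the more reliable ωB97M-V/def2-TZVP gives this step a barrier of 45.9 kcal/mol.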